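The groups at the reacting atoms can be read from `CC[S@:2](=O)[O:5][CH2:4][C:3]#[C:8]c1cccc(C#N)c1>>CC[S:2](=O)(=[O:5])[C:8](c1cccc(C#N)c1)=[C:3]=[CH2:4]`: an ethyl group and an unlabelled oxygen sit on sulfur S2, and a phenyl ring with a cyano group in the meta position sits on the alkyne carbon C8. The step drawn here, read from left to right, is a [2,3] rearrangement of a propargyl sulfinate to an allenyl sulfone. In the reactant, S2 carries a double bond to the unlabelled oxygen, a single bond to O5 and a single bond to the ethyl group, and it is drawn as a stereocentre. O5 links S2 to the methylene carbon C4, C4 is bonded to C3, and C3 is joined by a triple bond to C8. The atoms S2, O5, C4, C3 and C8 form an open chain of five atoms with S2 and C8 at its ends. In the product, S2 is bonded to four atoms: the two oxygens, each by a double bond, the ethyl group and C8. The product's C8 bears both the substituted phenyl ring and the sulfur, and C3 has a double bond to each of its two carbon neighbours, with C4 as the methylene end of the allene. On the product side the bond C8-S2 is new and joins the two ends of the chain, and the bond C4-O5 is gone. C3-C4 rises to a double bond, O5-S2 rises to a double bond, and the triple bond C8-C3 drops to a double bond. Both levels are run on one set of geometries, from B3LYP-D3(BJ)/def2-SVP; reaction energies are differences between the reactant and the product, each at its lowest located minimum; all energies are electronic energies in the gas phase. The reaction energy of this step is 1.0 kcal/mol at B3LYP-D3(BJ)/def2-SVP, -11.7 kcal/mol at ωB97M-V/def2-TZVP: a shift of -12.7 kcal/mol; so the reaction energy changes sign with the level. In this class, with 85 steps counted, the shift has its median at -12.5 kcal/mol; -13.7 kcal/mol to -11.4 kcal/mol holds eight of ten; this step, not one of those counted, lies inside that span. For a further step of this class, the reaction energy at ωB97M-V/def2-TZVP is estimated as the one at B3LYP-D3(BJ)/def2-SVP less 12.5 kcal/mol, usually to within 1.2 kcal/mol, that span's farthest reach from its median; what the margin covers is the shift's spread among the counted steps, not the error of either level. Applied to this step, the rule turns 1.0 kcal/mol into -11.5 kcal/mol (less 12.5 kcal/mol); the calculation at ωB97M-V/def2-TZVP has -11.7 kcal/mol, 0.2 kcal/mol away, inside the margin; taken over unchanged, the value at B3LYP-D3(BJ)/def2-SVP would lie 12.7 kcal/mol from the one at ωB97M-V/def2-TZVP.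

How often such an estimate holds was counted on some computed cases of the class; for further cases it may hold less often.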